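The forecaster thought of the separated charges on seeing `CC(C)CCn1c(=O)c(C2=NS(=O)(=O)C3=C(CC[N@+:3]([CH2:6][CH:4]=[CH2:1])([O-:9])C3)N2)c(O)c2ccccc21>>C12C[N:3](CCC=2NC(c2c(O)c3c(n(CCC(C)C)c2=O)cccc3)=NS1(=O)=O)[O:9][CH2:1][CH:4]=[CH2:6]`. It reasoned that relief of that charge separation would drive the step. In kind, the step is a [2,3]-sigmatropic shift of an N-allyl amine oxide. In the reactant, N3 bears a formal positive charge and O9 a formal negative one. N3 is a member of a six-membered ring, and the allyl chain is attached to it through C6, with C4 as the middle carbon and C1 as the alkene terminus. C1-O9 forms and C6-N3 breaks, while C4-C6 becomes a double bond and C1-C4 becomes a single bond. In the product, O9 stays on N3 and carries the allyl chain through C1. The rest of the molecule is drawn the same on both sides.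

The forecaster reasoned that the positively charged nitrogen would be a good leaving group and that C6-N3 should stretch readily. It expected C1-O9 to be long at the saddle point, since an oxygen attacking an unactivated alkene terminus should bond late relative to the stretching of C6-N3. The forecaster judged that the nearby sulfonyl-bearing alkene should make nitrogen a somewhat better leaving group. It expected the oxygen of the reactant to be very nucleophilic. The forecaster reasoned that the compact array of reacting atoms would have to be reached and that charge would be only partly relieved at the saddle point. It weighed these points to guess a barrier and the two lengths.

Energies and geometries were produced by OrbMol v2, which is a neural network potential. Barriers start from the reactant-side minimum, as gas-phase electronic energy. Set side by side, reactant and product give a -12.8 kcal/mol reaction energy from one end of the path to the other. The step needs a barrier of 21.8 kcal/mol. The blind guess of 20.0 kcal/mol for the barrier proved 1.8 kcal/mol too low. A single starting conformer stands behind the barrier.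

Now the saddle point itself. The Wiberg bond orders come from GFN2-xTB. The two bonds that form and break appear as C1-O9 with a bond order of 0.45 at the transition state and C6-N3 with a bond order of 0.34. Within the allyl chain, the same structure has C4-C6 with a bond order of 1.49 and C1-C4 with a bond order of 1.42.

Turning to the new bond, the optimised product has C1-O9 measuring 1.43 Å at the path's product end, and the saddle point has a C1-O9 length of 1.94 Å at the saddle. The guess of 2.15 Å for C1-O9 lay 0.21 Å too long. For the breaking bond, the reactant has C6-N3 at 1.51 Å in the path's first minimum, and the saddle point has C6-N3 measuring 2.00 Å in the transition structure. The forecast of 1.95 Å for C6-N3 proved 0.05 Å too short. The potential was trained to match ωB97M-V with def2-TZVPD. To match DFT on like steps, the energy of the saddle point was lowered by three tenths of a kcal/mol.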